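The bonds to be made and broken in `CO[CH:7](OC)[C:1](=[O:2])[N-:6][N+:3](C)(C)C>>CO[CH:7](OC)[N:6]=[C:1]=[O:2].C[N:3](C)C` are three: C7-N6 forms, while C7-C1 and N6-N3 break. As drawn, from left to right, this step is a Curtius-type rearrangement of an N-acyl aminimide, the carbon group passing from the acyl carbon to nitrogen as the tertiary amine leaves. The reactant is neutral overall and carries two formal charges on directly bonded nitrogens: N6 bears the negative charge and N3 the positive one. N3 carries three methyl groups in addition to its bond to N6. N6 has one further neighbour, the acyl carbon C1, whose remaining partners are the carbonyl oxygen O2 and C7. C7 is an acetal carbon, with one hydrogen and two methoxy groups beside its bond to C1. Two neutral molecules stand on the right. One is trimethylamine, in which N3 is an uncharged amine nitrogen. The other is an isocyanate, whose new connection is the C7-N6 bond. C1-N6 rises to a double bond, and C1 now bears two double bonds, to N6 and to O2, with no carbon attached. N6 now bears C7 and C1 and no formal charge. On geometries from B3LYP-D3(BJ)/def2-SVP throughout: electronic energies in the gas phase, with barriers from the reactant at its lowest located minimum. The barrier of this step: 24.0 kcal/mol at B3LYP/def2-SVP; 25.4 kcal/mol at B3LYP-D3(BJ)/def2-SVP; the move, +1.4 kcal/mol. Its class, 33 steps computed alike, has a median of +1.9 kcal/mol for that change, with eight of ten from +1.3 kcal/mol to +2.1 kcal/mol: this step lies inside that span. On a next step computed alike the B3LYP/def2-SVP barrier and the class's median together estimate the barrier that B3LYP-D3(BJ)/def2-SVP would give, allowance 0.6 kcal/mol: eight of ten or more of the counted steps lay inside. 1.4 kcal/mol is this step's miss with nothing added, 0.5 kcal/mol its miss with the median added (24.0 kcal/mol gives 25.9 kcal/mol, against 25.4 kcal/mol at B3LYP-D3(BJ)/def2-SVP); the second is within the allowance. This step is one of the 33 steps counted. This step's barrier is better taken from ωB97M-V/def2-TZVP, which on the same geometries gives 33.4 kcal/mol.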